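`COC(=O)c1ccc(/[CH:4]=[S+:9]/[O-:7])cc1.CC(=O)[C:6]#[CH:8]`

I start with the ring of five atoms in which the bonds change: C4, S9, O7, C8 and C6. The reaction as drawn is `COC(=O)c1ccc(/[CH:4]=[S+:9]/[O-:7])cc1.CC(=O)[C:6]#[CH:8]>>COC(=O)c1ccc([C@@H:4]2[S:9][O:7][CH:8]=[C:6]2C(C)=O)cc1`. As drawn, from left to right, this step is a 1,3-dipolar cycloaddition of a sulfine (a thiocarbonyl oxide) to an alkyne.

Now I read the partners, one at a time. In `COC(=O)c1ccc(/[CH:4]=[S+:9]/[O-:7])cc1`, C4 carries one hydrogen and a benzene ring, and a methyl ester group stands para to C4 on that ring. C4 is double-bonded to S9. S9 carries the positive charge. O7 sits on S9 and carries the negative charge. That gives me a chain of three atoms, with C4 and O7 at its two ends. In `[CH:8]#[C:6]C(C)=O`, C6 and C8 are joined by a triple bond. C6 carries the acetyl group, and C8 carries a hydrogen.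

Next I read the product, `COC(=O)c1ccc([C@@H:4]2[S:9][O:7][CH:8]=[C:6]2C(C)=O)cc1`. C4 is joined to C6, and O7 is joined to C8, so two bonds form: C4-C6 and O7-C8. The drawn product has a ring of five members. C4-S9 drops to a single bond. C6-C8 is drawn triple in the alkyne and double in the product. S9-O7 is drawn single on both sides. The acetyl group stays on C6, and the hydrogen stays on C8.

Three things are open, and I take each one as the path reaches it. I fix the terms now. Barriers are counted from the complex of the two partners; unless something else is named they are given in electronic energy, in the gas phase, at B3LYP-D3(BJ)/def2-SVP. Also, by bond order is meant the Wiberg bond order in the IAO basis.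

My two gauges are C4-C6 and O7-C8. 1% into the stretch of the path in which the bonds change, the electronic energy at B3LYP-D3(BJ)/def2-SVP in the gas phase stands at 4.8 kcal/mol above the complex of the two partners; C4-C6 is 2.76 Å long (bond order 0.04), O7-C8 is 2.36 Å long (0.10).

Where does the transition state lie? The transition state lies at 28% of the stretch of the path in which the bonds change. Judged by how far the bond changes have come, the transition state is early.

How high does it stand? The calculation gives a 12.4 kcal/mol barrier in electronic energy above the complex of the two partners at B3LYP-D3(BJ)/def2-SVP in the gas phase. Beside that barrier stands a 20.6 kcal/mol barrier in electronic energy above the complex of the two partners at ωB97M-V/def2-TZVP//B3LYP-D3(BJ)/def2-SVP in the gas phase.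

Do the two new bonds change together or one after the other? O7-C8 is half changed at 34% of the stretch of the path in which the bonds change. C4-C6 is half changed at 48% of that stretch. I also note the form of the path. The path has a single stage.

I go back to my gauges, C4-C6 and O7-C8. 77% into the stretch of the path in which the bonds change, the electronic energy at B3LYP-D3(BJ)/def2-SVP in the gas phase stands at 32.7 kcal/mol below the complex of the two partners; C4-C6 is 1.70 Å long (bond order 0.88), O7-C8 is 1.38 Å long (1.05). The point at 77% of that stretch is not the path's end: its energy stands 27.4 kcal/mol above the minimum at the product end of the path. For the step I note a reaction energy in electronic energy between the minima at the two ends of the path at B3LYP-D3(BJ)/def2-SVP in the gas phase that comes to -60.1 kcal/mol. A basis as small as def2-SVP describes oxidised sulfur poorly. On the same geometries the more reliable ωB97M-V/def2-TZVP gives this step a reaction energy of -52.4 kcal/mol.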